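`[H]/N=C\C(N)[NH:8][CH:5]=O`

Which bonds have to be made and which broken among H8, H5, C5 and N8? Read them off the reaction as drawn: `[H]/N=C\C(N)[NH:8][CH:5]=O>>[H]/N=C\C(N)[N:8]=[C:5]=O.[H][H]`. In this step a hydrogen-hydrogen bond forms, a carbon-hydrogen bond breaks, a hydrogen-nitrogen bond breaks and a carbon-nitrogen single bond becomes a double bond; the steps of its class, steps that start from one molecule, taken from two public data sets and computed anew, all share this pattern of bonds between the same elements. Of a structure only the changing bonds, and which of them have an atom in common, decide on membership; 8 non-hydrogen atoms is the largest member's size.

What is the reactant? You have one molecule, a formamide. C5 is the formyl carbon, and it carries H5 and a double bond to oxygen. N8 is the amide nitrogen, and it carries H8 and is joined to C5. What else is bonded to N8? A carbon that bears an amino group and an imine carbon, and the imine nitrogen carries a hydrogen of its own. Now look at where the two reacting hydrogens stand: H8 on N8 and H5 on C5, on two atoms bonded to each other. Take the changes by label. H8-H5 forms, C5-H5 breaks, N8-H8 breaks, and N8-C5 rises to a double bond. What do you have at the saddle point? The reacting atoms H8, H5, C5 and N8 form a ring of four atoms. And what comes out? Two molecules: the hydrogen molecule, and an isocyanate in which C5 bears two double bonds, one to N8 and one to oxygen, and N8 and C5 bear no hydrogen.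

Measured from the minimum at the reactant end of the path, the two barriers share one level, B3LYP-D3(BJ)/def2-SVP, which also gave geometries and harmonic frequencies; the gas counts as ideal, 1 atm, 298.15 K; in this class one molecule passes through the saddle point. From electronic to Gibbs free energy a barrier adds three changes: zero-point energy, thermal enthalpy, and entropy times minus the temperature. For this step the calculation gives 82.4 kcal/mol in electronic energy and 74.5 kcal/mol in free energy: its correction is -7.9 kcal/mol. A lone molecule gives up neither its translation nor much of its rotation on the way up, so the entropy term stays small: -1.1 kcal/mol. Over 50 counted steps of the class: a median correction of -7.0 kcal/mol, -8.6 kcal/mol to -6.2 kcal/mol for four in five; this step's correction lies inside that range. A margin of 1.6 kcal/mol around the electronic barrier less 7.0 kcal/mol took in at least four in five of these steps: keep it for a further step. Applied here the rule yields 75.4 kcal/mol, the calculation 74.5 kcal/mol; that leaves 0.9 kcal/mol, which is inside the margin.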